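`COC(=O)[CH:4]=[N+:9]=[N-:6].COC(=O)C[C:1]#[CH:3]`

Student: When this diazo compound meets this alkyne, which bonds change, and how high is the climb?

Tutor: Start with the bonds. Two new bonds have to be made, C4-C1 and N6-C3, and the reaction as drawn has them both: `COC(=O)[CH:4]=[N+:9]=[N-:6].COC(=O)C[C:1]#[CH:3]>>COC(=O)C[C:1]1=[CH:3][N:6]=[N:9][C@@H:4]1C(=O)OC`. No bond has to come apart altogether. C4-N9 drops to a single bond, and the triple bond C1-C3 ends up as a double bond.

Now read the partners atom by atom. C4 is the diazo carbon and carries a hydrogen and one ester group; N9 is the central nitrogen, with the formal plus charge, and N6 is the terminal nitrogen, with the formal minus charge. C1 is the inner alkyne carbon and carries the methylene with the second ester group; C3 is the terminal alkyne carbon, with its hydrogen. With C4 joined to C1 and N6 joined to C3, the atoms C4, N9, N6, C3 and C1 close a ring of five atoms, and the formal charges are gone. In that ring as drawn, C1 and C3 share a double bond, N6 and N9 share a double bond, and C4 holds its hydrogen and its ester group.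

The step drawn here, read from left to right, is a 1,3-dipolar cycloaddition of a diazo compound to an alkyne.

For the energies, unless the sentence names something else, read every energy as electronic energy at B3LYP-D3(BJ)/def2-SVP in the gas phase and every barrier as measured from the complex of the two partners. For the bonds, the bond orders are of Wiberg's kind, in the IAO basis.

Where does the transition state lie? The transition state lies at 34% of the stretch of the path in which the bonds change. At that saddle point, keep your eye on C4-C1 and N6-C3. 34% of the way along the stretch of the path in which the bonds change, the electronic energy at B3LYP-D3(BJ)/def2-SVP in the gas phase lies 22.1 kcal/mol above the complex of the two partners; C4-C1 measures 2.26 Å (bond order 0.30), N6-C3 measures 2.19 Å (0.32).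

How high is the climb? The calculation comes to a barrier that comes to 22.1 kcal/mol above the complex of the two partners, in electronic energy at B3LYP-D3(BJ)/def2-SVP in the gas phase. Beside it stands a barrier that comes to 24.7 kcal/mol above the complex of the two partners, in electronic energy at ωB97M-V/def2-TZVP//B3LYP-D3(BJ)/def2-SVP in the gas phase.

How far have the two forming bonds come there? The two forming bonds have made 29% of their change in bond order at the transition state, on average: by that measure (under 40% early, over 60% late) it is early; where it lies on the way, in per cent of the stretch, is another measure. There the reacting atoms form a ring of five atoms, and the carbonyl group on C4 is s-trans, with its oxygen on the side of its bond to C4 away from the double bond C4-N9. The path runs in one stage.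

Past the saddle point, look again at C4-C1 and N6-C3. 98% of the way along the stretch of the path in which the bonds change, the electronic energy at B3LYP-D3(BJ)/def2-SVP in the gas phase lies 31.5 kcal/mol below the complex of the two partners; C4-C1 measures 1.56 Å (bond order 0.96), N6-C3 measures 1.55 Å (1.01). At 98% of that stretch the path is not yet at its end: the energy there lies 7.0 kcal/mol above the minimum at the product end of the path. The step has a reaction energy of -38.5 kcal/mol between the minima at the two ends of the path, in electronic energy at B3LYP-D3(BJ)/def2-SVP in the gas phase.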